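What sits on the reacting atoms of this ring? You can read it off the reaction as drawn: `CC(C)(C)[C@H:5]1[CH:2]=[CH:8][CH2:9][O:4][C:1]1=O>>CC(C)(C)/[CH:5]=[CH:2]/[CH:8]=[CH2:9].O=[C:1]=[O:4]`. Start at C5. It carries a tert-butyl group and one hydrogen, and it is the one ring carbon that bears an alkyl group. On one side of C5 stands C1, the carbonyl carbon of the ester group; on the other stands C2, one end of the ring's carbon-carbon double bond. C2 and C8 each hold one hydrogen, and that double bond joins them. C9 is a methylene carbon, bonded to C8 and to the ring oxygen O4. O4 in turn links C9 to C1. Count round and you reach six ring atoms: C5, C2, C8, C9, O4 and C1. The carbonyl oxygen on C1 carries no label: it stays bonded to C1 and ends as one of the two oxygens of carbon dioxide.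

As drawn, from left to right, this step is a retro-hetero-Diels-Alder loss of carbon dioxide from a 3,6-dihydro-2-pyranone to a diene.

What has to happen to the bonds? Two bonds break: C5-C1 and C9-O4. Take those two out and the ring comes apart into two fragments: the four-carbon chain C5, C2, C8, C9, and the unit of C1 with its two oxygens. Does any new link join two atoms that were apart in the reactant? None does. The other four changes are changes of bond order between atoms already bonded. C5-C2 rises to a double bond. C8-C9 rises to a double bond. O4-C1 rises to a double bond. C2-C8 drops to a single bond. So the chain ends up as a diene, with the tert-butyl group on its C5 end and a methylene end at C9. What becomes of the stereocentre? C5 is drawn as one in the reactant; in the diene it is an alkene carbon, and the tert-butyl group and C8 are drawn trans across C5-C2. Every hydrogen stays on its carbon: C5 keeps its one, C9 its two.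

How far a bond has come means the share that it has made of its change in Wiberg bond order between the path's two ends; energies are electronic, at B3LYP-D3(BJ)/def2-SVP, in the gas phase, counted from the minimum at the reactant end of the path. 38.1 kcal/mol is the barrier, -4.2 kcal/mol the reaction energy. The saddle point has C5-C1 at 1.83 Å (bond order 0.57) and C9-O4 at 2.13 Å (bond order 0.30). 54%: so far, on the mean, the two breaking bonds have come at the saddle point; over 409 steps of the class, computed alike, the median is 53%, and the middle eight tenths run from 50% to 56%: this step lies inside that span. These steps split at their median reaction energy, -0.4 kcal/mol: the half with the lower reaction energies has its saddle points at a median of 53%, the other half at 54%: within a point of each other: in this class the two halves do not part; this step is of the half with the lower reaction energies. Three classes computed alike, in the order of their median reaction energies, each with that median and with the median of how far the bonds have come at its saddle points: a 1,3-dipolar cycloaddition of a nitrile imine to an alkyne, 149 steps: -107.9 kcal/mol, 15%; a Claisen-type [3,3]-sigmatropic rearrangement of an allyl vinyl or allyl aryl ether, sulfide or amine, 2,117 steps: -16.3 kcal/mol, 44%; this step's class, 409 steps: -0.4 kcal/mol, 53%. Over the steps of this step's class the bond in C5-C1's place is the further along at the saddle point in 0 of every 100, the one in C9-O4's place in 100; in 0 the two are level or no call can be made; in this step C9-O4 is the further along. In this step's class the bonds have come within 3 points of the class's median in eight of ten or more of the steps: so much to allow for on a next step of the class.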